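Let me read the two molecules as drawn. One partner is `COC(=O)[CH:3]=[N+:6]=[N-:7]`. Its carbon C3 carries one hydrogen and the methyl ester group. C3 is double-bonded to N6, which bears the formal positive charge. N6 is double-bonded to the terminal N7, which bears the formal negative charge. The other partner is `C/[CH:2]=[CH:8]/C=O`. Its alkene is C2 and C8. C2 carries a methyl group. C8 carries the aldehyde group. The two substituents stand trans across the double bond.

Now the product, `COC(=O)[C@@H:3]1[N:6]=[N:7][C@@H:8](C=O)[C@@H:2]1C`. It holds a ring of five atoms: C3, N6, N7, C8, C2. I compare it with the starting pair, bond by bond. C3-C2 forms. N7-C8 forms. C3-N6 drops to a single bond. C2-C8 drops to a single bond. Between N6 and N7 a double bond is drawn on both sides, and I leave it at that. The methyl-bearing carbon ends up next to the ester-bearing carbon. The aldehyde-bearing carbon ends up on nitrogen. At the transition state the reacting atoms form a ring of five.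

What is open? Where on the path does the transition state lie? How high is it? Do the bonds change in one go, or is there a pause on the way? How do the two new bonds compare at the top?

I need conventions, and I fix them now. For the bonds, by bond order is meant the Wiberg bond order in the IAO basis. For the energies, unless something else is named, an energy here is an electronic energy at B3LYP-D3(BJ)/def2-SVP in the gas phase, and a barrier is counted from the complex of the two partners.

I start at the reactant end and look at the two gaps that must close, carbon to carbon and nitrogen to carbon. In the calculation, at 1% of the stretch of the path in which the bonds change the electronic energy at B3LYP-D3(BJ)/def2-SVP in the gas phase is 7.8 kcal/mol above the complex of the two partners, with C3-C2 at 2.61 Å (bond order 0.07), N7-C8 at 2.72 Å (0.03).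

Next I want the top of the path. Where is it? The computed path shows that the transition state lies at 39% of the stretch of the path in which the bonds change. I look at the same two contacts there: at 39% of the stretch of the path in which the bonds change the electronic energy at B3LYP-D3(BJ)/def2-SVP in the gas phase is 18.7 kcal/mol above the complex of the two partners, with C3-C2 at 2.08 Å (bond order 0.45), N7-C8 at 2.36 Å (0.26). How do the two compare at this place? The bond orders say that at the transition state, N7-C8 is less advanced than C3-C2. And what kind of saddle point is this? Judged by how far the bond changes have come, the transition state is early.

The height is the next question. The climb comes out as a barrier of 18.7 kcal/mol in electronic energy above the complex of the two partners at B3LYP-D3(BJ)/def2-SVP in the gas phase. On the same geometries, the second method yields a barrier of 20.3 kcal/mol in electronic energy above the complex of the two partners at ωB97M-V/def2-TZVP//B3LYP-D3(BJ)/def2-SVP in the gas phase.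

Now the shape of the path beyond the top. Is there any pause? In the computed profile, along the path the bonds change in one stage. I can mark each new bond's midpoint as well. For the carbon-carbon contact, C3-C2 is half changed at 41% of the stretch of the path in which the bonds change. For the nitrogen-carbon contact, N7-C8 is half changed at 60% of that stretch.

Last, the product end. I look at the ring's two new links once again, and at the energy beside them. Near the close of the path, at 98% of the stretch of the path in which the bonds change the electronic energy at B3LYP-D3(BJ)/def2-SVP in the gas phase is 8.4 kcal/mol below the complex of the two partners, with C3-C2 at 1.57 Å (bond order 0.94), N7-C8 at 1.62 Å (0.88).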